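Look with me at the drawing, and keep your eye on the labelled atoms: `O=C1CC[N+:2](=[CH2:3])[N-:9]1.C/[CH:7]=[CH:4]/C>>C[C@@H:7]1[CH2:3][N:2]2CCC(=O)[N:9]2[C@H:4]1C`. As drawn, from left to right, this step is a 1,3-dipolar cycloaddition of an azomethine imine to an alkene. What sits on the reacting atoms of the left-hand molecule? That molecule is a five-membered ring with two neighbouring nitrogens. N9 bears the formal negative charge and has the ring's carbonyl carbon beside it. N2 bears the formal positive charge, a ring methylene group and a double bond to C3 outside the ring. C3 itself is a methylene end with two hydrogens. And the partner? It is an alkene, drawn trans: C7 and C4 are joined by the double bond, and each bears a methyl group and a hydrogen. Which bonds change? Two bonds form, C3-C7 and N9-C4. C3-N2 drops to a single bond, and C7-C4 drops to a single bond. What is new in the product? A second five-membered ring, made of N2, C3, C7, C4 and N9, shares the nitrogen-nitrogen bond with the first ring. Both formal charges are gone, and C7 and C4 are stereocentres, each bearing its methyl group. Harmonic frequencies, geometries and energies all come from B3LYP-D3(BJ)/def2-SVP; ideal gases, 1 atm each, 298.15 K; both barriers are heights above the separated molecules; throughout this class two molecules meet at the saddle point. To the electronic barrier are added the changes in zero-point energy and thermal enthalpy and the entropy term, which is minus the temperature times the change in entropy. The electronic barrier of this step, 6.0 kcal/mol, becomes 20.8 kcal/mol in free energy: the correction amounts to +14.8 kcal/mol. Two molecules become one unit at the saddle point, so free motion turns into vibration: the entropy term alone comes to +13.8 kcal/mol. 339 steps counted for the class: a median correction of +15.1 kcal/mol, four in five between +14.2 kcal/mol and +16.0 kcal/mol; this step's correction lies inside that range. The class's lesson for a further step: electronic barrier plus 15.1 kcal/mol for the barrier in free energy; a margin of 0.9 kcal/mol covered at least four in five counted steps. For this step the sum is 21.1 kcal/mol, the computed barrier 20.8 kcal/mol: a gap of 0.3 kcal/mol, inside the margin.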